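Which bonds change in `COC[C:6]1=[CH:3][C@H:5]([B:4](OC)OC)[CH:2]=[CH:7]1>>COC[C:6]1=[CH:7][C@@H:2]([B:4](OC)OC)[CH:5]=[CH:3]1`, and what does the barrier of this step come to?

B4-C2 has to be made and B4-C5 has to be broken, with the boron atom B4 passing from C5 to its ring neighbour C2.

The step drawn here, read from left to right, is a [1,5]-sigmatropic shift of a boryl group around a cyclopentadiene ring. The two sides of this step are mirror images of one molecule, which a drawing without stereo marks does not show: the step is degenerate.

The reactant `COC[C:6]1=[CH:3][C@H:5]([B:4](OC)OC)[CH:2]=[CH:7]1` has a ring of five carbon atoms, and C5 is its one saturated member, bonded to C3 and C2 in the ring. C5 bears a hydrogen atom and B4, and B4 carries two methoxy groups. C6 bears a methoxymethyl group, and C2, C3 and C7 bear one hydrogen atom each. C6-C3 and C2-C7 are the two ring double bonds as drawn, and each drops to a single bond in the step. C5-C3 rises to a double bond, and C7-C6 rises to a double bond. In the product `COC[C:6]1=[CH:7][C@@H:2]([B:4](OC)OC)[CH:5]=[CH:3]1`, C2 is the saturated ring carbon, bearing B4 and a hydrogen atom, and C5 now bears one hydrogen atom alone.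

Electronic energies in the gas phase, barriers from the reactant at its lowest located minimum; both levels on geometries from B3LYP-D3(BJ)/def2-SVP. 14.5 kcal/mol at B3LYP-D3(BJ)/def2-SVP, 14.8 kcal/mol at ωB97M-V/def2-TZVP: this step's barrier moves by +0.3 kcal/mol between the two. In its class, 61 steps computed alike, the same change comes to -1.1 kcal/mol in the median and to between -2.2 kcal/mol and -0.4 kcal/mol in eight of ten: this step lies over the upper end of that span. What carries over to a next step computed alike is the barrier at B3LYP-D3(BJ)/def2-SVP plus the class's median, with an allowance of 1.1 kcal/mol, as an estimate of the barrier at ωB97M-V/def2-TZVP: eight of ten or more of the counted steps lay inside. This step's own barriers, 14.5 kcal/mol at B3LYP-D3(BJ)/def2-SVP and 14.8 kcal/mol at ωB97M-V/def2-TZVP, differ by 0.3 kcal/mol; the class's median added gives a sum of 13.4 kcal/mol, 1.4 kcal/mol away: outside the allowance; on this step the median added makes the miss larger, not smaller. This step is itself among the 61 steps counted.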